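`C[O:6]/[C:9](O)=[C:1](/N)[C:8]#N`

Which bonds have to be made and broken among O6, C8, C1 and C9 in `C[O:6]/[C:9](O)=[C:1](/N)[C:8]#N>>C[O:6][C:8]#N.N[C:1]#[C:9]O`? A class here gathers steps in which the same bonds change; in this step a carbon-oxygen bond forms, a carbon-carbon bond breaks, a carbon-oxygen bond breaks and a carbon-carbon double bond becomes a triple bond; its fellow members are steps that start from one molecule, from a public data set, recomputed here. For the class it counts which bonds change and which of them share an atom, nothing else in the molecule; no member has more than 10 non-hydrogen atoms.

What are you looking at? The reactant `C[O:6]/[C:9](O)=[C:1](/N)[C:8]#N` is an alkene with four different groups on the double bond between C9 and C1. C9 carries a hydroxyl group and, through O6, the methoxy group. C1 carries an amino group and, through C8, the cyano group. Which groups share a side of the double bond? As drawn, the methoxy group stands on the side of the cyano group, and the hydroxyl group stands on the side of the amino group.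

Now to the changes you have to make. O6 starts out bonded to C9 and to its methyl group. The new bond O6-C8 forms, C9-O6 breaks, C1-C8 breaks, and C9-C1 rises to a triple bond. What shape do the reacting atoms take on the way? At the saddle point they form a ring of four atoms: O6, C8, C1 and C9. And what comes out? Two molecules. In methyl cyanate, `C[O:6][C:8]#N`, O6 now bears the methyl group and C8. In `N[C:1]#[C:9]O`, the new triple bond has the amino group on C1 and the hydroxyl group on C9.

Barriers from the minimum at the reactant end of the path, in electronic energy, in the gas phase, on geometries optimised at B3LYP-D3(BJ)/def2-SVP. From B3LYP/def2-SVP to B3LYP-D3(BJ)/def2-SVP this step's barrier goes from 85.4 kcal/mol to 85.8 kcal/mol: by +0.4 kcal/mol. The 87 steps of its class computed alike show +0.1 kcal/mol in the median for that change, eight of ten between -0.6 kcal/mol and +0.7 kcal/mol: this step lies inside that span. A small median move, +0.1 kcal/mol: the allowance is what to mind; take the barrier at B3LYP/def2-SVP of a next step computed alike and add the median of its class; the barrier at B3LYP-D3(BJ)/def2-SVP should lie within 0.7 kcal/mol of that: the sum lay that near in eight of ten or more of the steps counted. Left as it stands, this step's 85.4 kcal/mol at B3LYP/def2-SVP lies 0.4 kcal/mol from its barrier at B3LYP-D3(BJ)/def2-SVP; adding the median gives 85.5 kcal/mol and leaves 0.3 kcal/mol: within the allowance. This step is one of the 87 steps counted.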